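Here is the molecule you asked about: `c1ccc([CH2:6][n:4]2nc3[c:3]([c:5]2-[c:8]2[c:7](ccc[cH:1]2)[Cl:2])[CH2:9]N(C3)C)cc1O`. How much energy does the benzene ring need to swing past the pyrazole ring? Start at the methyl group on the ring nitrogen. That nitrogen sits in a five-membered ring between two methylene groups, and this ring shares an edge with a pyrazole ring. A phenol ring hangs off the pyrazole on a carbon link, to one side of our walk. Go round the pyrazole to C5, which is bonded to C8 of a benzene ring; that bond, C5-C8, is the moving part. What happens here is a biaryl-type turn through the plane. Of the four atoms beside the axis, C7 bears a chlorine, C1 bears a hydrogen, N4 bears a methylene carbon and C3 belongs to a fused ring. In the flat form N4 lines up with C1, and C3 with C7. The origin of both geometries and energies is a neural network potential named OrbMol v2.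

The forecaster, shown only the drawing, picked out this passage as the gentler of the pair, with the chlorine kept away from the benzylic group. It reasoned that five-membered rings splay their outer bonds, and that the fused pair opens the outer angle at C3 and pulls the ring methylene away from the chlorine. It also supposed that the benzylic group could turn to keep H6 and its aryl ring clear of H1. Even so, both flanks looked crowded in the plane, and it pictured C5-C8 stretching while the rings bent apart. It placed the barrier above that of a simple ortho-chloro biaryl and well below that of a locked biaryl. For the start, it judged conjugation weak against the crowding from the chlorine and the benzylic group, and it pictured the rings strongly twisted, though short of perpendicular.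

Now the calculation, which followed the turn from start to end. The potential imitates ωB97M-V/def2-TZVPD. The angle between the two ring planes is about 65° at the start, 2° in the transition state and about 70° at the end. On the twist at the start the forecaster said 68°, which is about 3° too wide. The passage with N4 facing C7 was not computed. The torsion N4-C5-C8-C7 is 179° in the transition state. At the start C5-C8 is 1.47 Å, at the saddle point 1.49 Å, at the end 1.48 Å. Two contacts stand out on the flanks. Where N4 passes C1, the nearest approach is H6···H1 at 1.80 Å. Where C3 passes C7, H9···Cl2 closes to 2.56 Å in the transition state. Gas-phase electronic energy is meant, counted from the starting form. Back to your question: the turn has a barrier of 12.9 kcal/mol. The barrier comes from a single initial conformer. For the barrier the guess was 10.5 kcal/mol, 2.4 kcal/mol too low. End minus start comes to 0.5 kcal/mol, and the two count as level.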